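`C[C:7]#[N+:1][CH-:4]/[CH:8]=[C:10](/c1cccc(Cl)c1)[CH3:2]`

H2-C7 has to be made and H2-C2 has to be broken in `C[C:7]#[N+:1][CH-:4]/[CH:8]=[C:10](/c1cccc(Cl)c1)[CH3:2]>>C/[CH:7]=[N:1]/[CH:4]=[CH:8]\[C:10](c1cccc(Cl)c1)=[CH2:2]`.

The step drawn here, read from left to right, is a [1,6] shift of hydrogen from a methyl group, cis to the dipole on the far carbon of the vinyl group, to the nitrile carbon of a C-vinyl nitrile ylide, giving a 2-azatriene.

What does the reactant carry at its reacting atoms? C7 is triple-bonded to N1 and bears a methyl group. N1 carries the formal positive charge. Its neighbour C4, which bears one hydrogen, carries the formal negative charge. C4 is joined to C8, and C8 is double-bonded to C10. C10 bears the methyl carbon C2 and a chlorophenyl ring, with the chlorine meta to C10.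

Where does H2 travel? It starts as one of the three hydrogens on C2 and ends on C7.

Which bonds of the chain change with it? C2-C10 rises to a double bond, C10-C8 drops to a single bond, and C8-C4 rises to a double bond.

What is new in the product? C7 bears the former H2 and the methyl group and is double-bonded to N1, C2 is a methylene end, and the formal charges are gone.

Barriers from the reactant at its lowest located minimum, in electronic energy, in the gas phase, on geometries optimised at B3LYP-D3(BJ)/def2-SVP.

This step's barrier is 14.9 kcal/mol at B3LYP/def2-SVP and 12.6 kcal/mol at B3LYP-D3(BJ)/def2-SVP: it moves by -2.3 kcal/mol. In its class the 166 steps computed alike have a median move of -1.9 kcal/mol; eight of ten are found in the span from -3.2 kcal/mol to -0.7 kcal/mol: this step lies inside that span. With the median of the class added, the barrier at B3LYP/def2-SVP met the one at B3LYP-D3(BJ)/def2-SVP within 1.3 kcal/mol in eight of ten or more of the counted steps; the same sum and allowance serve for a next step computed alike. With nothing added this step's barriers at B3LYP/def2-SVP and at B3LYP-D3(BJ)/def2-SVP lie 2.3 kcal/mol apart; with the median added the sum reads 13.0 kcal/mol and misses by 0.4 kcal/mol: within the allowance. This step is one of the 166 steps counted.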